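What could the forecaster see? Only the drawn structures, the list of bonds that change, the level and the medium. It saw nothing of the calculation's numbers. I put myself in the same seat and read the reactant, `[H]/N=C/[C:3](N)([CH:8]=[C:5]=C)[CH3:4]`.

C3 is a saturated carbon. It carries the methyl carbon C4, an amino group, the imine carbon and C8. C8 opens an allene, and C5 is the central carbon of that allene. Now the product, `[H]/N=C/[C:3](N)=[CH:8]\[C:5](=C)[CH3:4]`. The methyl group stands on C5. Between the two drawings, C4-C3 breaks and C4-C5 forms. C3-C8 rises to a double bond. C5-C8 drops to a single bond. The reacting atoms C3, C4, C5 and C8 form a ring of four at the saddle point. Nothing outside the carbon skeleton changes. That much I commit to.

Now the reasoning of the forecast. The forecaster reasoned that a methyl shift of this kind should be costly, since a saturated migrating carbon could not bind both termini smoothly. It thought the substituents would help. The forecaster argued that the amino group and the imine unit on C3 should spread out whatever deficiency or unpaired spin would develop as the methyl group leaves. It reasoned that bonding to the central allene carbon should be favourable, since that would undo the cumulated double bonds. The forecaster concluded that the barrier should come in below that of an unactivated alkyl shift. On geometry, the forecaster pictured the methyl carbon bonded in like measure to both termini, and it expected the two distances to be close to each other. The forecaster inferred that the transition state should be central.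

Now the calculation, geometry before energy. The saddle point shows C4-C5 at 2.21 Å and C4-C3 at 2.45 Å at the transition state. I want to know what these distances mean in bonding terms, and one convention is needed for that: bond orders are Wiberg bond orders in the IAO basis and charges are IAO charges, at B3LYP-D3(BJ)/def2-SVP on the data set's geometries. The calculation gives a bond order of 0.44 for C4-C5 at the transition state and a bond order of 0.29 for C4-C3. On how far each has come: C4-C5 has made 43% of its change in bond order, and C4-C3 has made 71% of its change in bond order. The two bonds of the carbon frame show a bond order of 1.18 for C3-C8 and a bond order of 1.65 for C5-C8. On the mean of the two methyl bonds: on average the two forming and breaking bonds stand at 57% of their change in bond order.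

Next question: how high? A convention for the energies: unless something else is named, an energy here is an electronic energy at B3LYP-D3/TZVP in the gas phase, and a barrier is counted from the reactant as the data set optimised it on its own. The RGD1 data set gives the energies, at B3LYP-D3/TZVP; ours, on the set's geometries, are the bond orders and charges, at B3LYP-D3(BJ)/def2-SVP; the set assigned the saddle point to this reaction with a trained classifier, and it reports no path followed from it at a DFT level. The calculation gives a barrier in electronic energy at B3LYP-D3/TZVP in the gas phase (above the reactant as the data set optimised it on its own) that comes to 76.2 kcal/mol. For the two sides it gives a reaction energy in electronic energy at B3LYP-D3/TZVP in the gas phase (between the molecules of the two sides, each as the data set optimised it on its own) that comes to -19.9 kcal/mol. The way back has a 96.0 kcal/mol reverse barrier in electronic energy at B3LYP-D3/TZVP in the gas phase (above the product as the data set optimised it on its own).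

Now I go item by item. On the forming bond: the blind forecast of 2.20 Å for C4-C5 at the transition state was 0.01 Å too short, which counts as a hit. On the breaking bond: the forecast of 2.15 Å for C4-C3 was 0.30 Å too short. On the position of the saddle point: the blind forecast that the transition state would be central holds: this is a central transition state. On the height: the blind forecast of 38.0 kcal/mol for the barrier in electronic energy at B3LYP-D3/TZVP in the gas phase (above the reactant as the data set optimised it on its own) was 38.2 kcal/mol too low.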